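What happens in the step `CC[CH:8]([OH:4])[CH2:9]N.[CH2:7]=[CH2:2]>>CC[CH:8]=[O:4].N[CH2:9][CH2:2][CH3:7]`, what barrier does it have in two kinds of calculation, and what allowance belongs to a next step of its class?

C7-H4 and C9-C2 have to form, and H4-O4 and C9-C8 have to break. Its class: steps of two public data sets, computed anew, in which bonds between the same elements form, break and change their order in the same pattern.

One reactant, `CC[CH:8]([OH:4])[CH2:9]N`, is a butane chain with a hydroxyl group on its second carbon and an amino group on the neighbouring end carbon. Its carbon C8 bears the hydroxyl oxygen O4, which carries H4; C8 also bears one hydrogen and an ethyl group, and it is bonded to C9. C9 is a methylene carbon that bears the amino group. The other reactant, `[CH2:7]=[CH2:2]`, is ethene: C2 and C7 are its two methylene carbons, joined by a double bond, with no substituent on either. All the species are neutral as drawn. The ethyl group and the amino group stand outside the reacting atoms, and each stays on the carbon that bears it.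

The hydrogen H4 passes from O4 to C7 in the same step in which C9, amino group included, passes from C8 to C2. C8-O4 rises to a double bond. C2-C7 drops to a single bond. At the saddle point the six reacting atoms, H4, O4, C8, C9, C2 and C7, form a ring of six atoms. The products are `CC[CH:8]=[O:4]`, propanal, in which C8 now bears a doubly bonded O4, and `[CH3:7][CH2:2][CH2:9]N`, propylamine, in which C9 is bonded to C2 and C7 ends the chain as a methyl group bearing the former H4.

The geometries come from B3LYP-D3(BJ)/def2-SVP; the barriers, electronic energies in the gas phase, count from the separated molecules. At M06-2X/def2-TZVP this step's barrier is 91.0 kcal/mol, at ωB97M-V/def2-TZVP 91.7 kcal/mol: a move by +0.7 kcal/mol. That move has a median of -0.3 kcal/mol in its class (68 steps computed alike) and runs from -1.1 kcal/mol to +1.4 kcal/mol in eight of ten: this step lies inside that span. A small median move, -0.3 kcal/mol: what counts on a next step of this class computed alike is the allowance, 1.7 kcal/mol around the barrier at M06-2X/def2-TZVP with the median added: it held in eight of ten or more of these steps. For this step too the sum came within the allowance: 90.7 kcal/mol, 1.0 kcal/mol from its barrier at ωB97M-V/def2-TZVP; taken as it is, the barrier at M06-2X/def2-TZVP misses that at ωB97M-V/def2-TZVP by 0.7 kcal/mol; this step is itself among the 68 steps counted.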